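`CC(=O)O/[CH:3]=[CH:9]/[CH:7]=[CH2:5].C[C:8]#[C:1]C#N>>CC(=O)O[C@H:3]1[CH:9]=[CH:7][CH2:5][C:8](C)=[C:1]1C#N`

`CS(=O)(=O)/[CH:3]=[CH:9]/[CH:7]=[CH2:5].C[C:8]#[C:1]C#N>>CS(=O)(=O)[C@@H:3]1[CH:9]=[CH:7][CH2:5][C:8](C)=[C:1]1C#N`

Each of the two reactions drawn here, read from left to right, is a Diels-Alder reaction with an alkyne as the dienophile.

Both reactions use the same alkyne and the same chain of four diene carbons. The alkyne carries a methyl group on C8 and a cyano group on C1, with the triple bond between those two carbons. The diene chain runs C3, C9, C7, C5, with double bonds at C9-C3 and C5-C7, and C5 is a plain methylene end. Two new bonds form, C5-C8 and C3-C1, and no bond breaks. Along the chain, C5-C7 drops to a single bond, C9-C3 drops to a single bond, and C7-C9 rises to a double bond. In the alkyne, C8-C1 goes from triple to double. The one group that changes sits on C3, an atom that gains a bond, so it stands directly on a reacting carbon. In the acetoxy member, C3 carries the single-bonded oxygen of an acetate; in the methylsulfonyl member, it carries the sulfur of a methyl sulfone. Each product is a six-membered carbon ring: C5 is a ring methylene next to C8, which keeps its methyl group, and C3 holds one hydrogen and the changed group next to C1, which keeps the cyano group.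

The numbers compared are electronic energies in the gas phase; either member's barrier starts from the separated molecules; the geometries come from B3LYP-D3(BJ)/def2-SVP for both levels; gaps of 1.0 kcal/mol or less are left uncalled. At B3LYP/def2-SVP the barrier is 22.5 kcal/mol for the acetoxy member and 29.0 kcal/mol for the methylsulfonyl member; the acetoxy member's is the lower by 6.5 kcal/mol. The acetoxy member comes to a barrier of 12.0 kcal/mol at B3LYP-D3(BJ)/def2-SVP, the methylsulfonyl member to one of 19.0 kcal/mol; between the two lies a gap of 7.0 kcal/mol, the acetoxy member being the lower. Going from B3LYP/def2-SVP to B3LYP-D3(BJ)/def2-SVP, the barrier of the acetoxy member moves by -10.5 kcal/mol, that of the methylsulfonyl member by -10.0 kcal/mol; taken as the methylsulfonyl member's barrier less the acetoxy member's, the gap is +6.5 kcal/mol at B3LYP/def2-SVP and +7.0 kcal/mol at B3LYP-D3(BJ)/def2-SVP, a move of 0.5 kcal/mol. With 97 pairs of 133 reactions of this class counted, 9.0 kcal/mol is the median size of a barrier's move and 0.3 kcal/mol that of a gap's; eight of ten gaps move by 0.8 kcal/mol or less; 59 of the pairs have a gap that is called at B3LYP/def2-SVP: at B3LYP-D3(BJ)/def2-SVP the order is kept in 54 of these, turned round in none and too close to call in 5; this pair is one of those counted. As for a further pair of this class, the gap at B3LYP/def2-SVP stands for the gap at B3LYP-D3(BJ)/def2-SVP, give or take 0.8 kcal/mol in eight cases of ten; the barriers themselves move at least twice as far: 9.0 kcal/mol in the median against 0.3 kcal/mol; none of these numbers says how accurate either level is. This pair's gap moves by 0.5 kcal/mol, within the allowance of 0.8 kcal/mol; the order of the two holds, with the acetoxy member the lower at B3LYP/def2-SVP as at B3LYP-D3(BJ)/def2-SVP.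

How often such an estimate holds was counted on some computed cases of the class; for further cases it may hold less often.

The barriers are better taken from ωB97M-V/def2-TZVP, which on the same geometries gives 19.0 kcal/mol for the acetoxy member and 27.0 kcal/mol for the methylsulfonyl member.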